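Which bonds have to change in `CO/[C:2]([CH:4]=[CH2:6])=[CH:1]/[CH:9]=[C:3]=O>>CO[C:2]1=[CH:4][CH2:6][C:3](=O)[CH:9]=[CH:1]1`?

The one bond to make is C3-C6, and no bond has to break. As drawn, from left to right, this step is a six-electron ring closure of a dienylketene to a cyclohexa-2,4-dienone. On the left stands an open-chain ketene with a methoxy group on C2. Its C3 is the ketene carbon, double-bonded both to C9 and to its oxygen. At the other end of the chain, C6 is a methylene end carrying two hydrogens, double-bonded to C4. On the right stands a six-membered ring in which C3 is a ketone carbon and C6 is bonded to both C3 and C4. The double bonds are drawn anew around that ring. C4-C6 drops to a single bond, and C2-C4 rises to a double bond. C1-C2 drops to a single bond, and C9-C1 rises to a double bond. C3-C9 drops to a single bond, and C3 keeps its double bond to oxygen.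

The energies are electronic, in the gas phase; by reaction energy is meant the difference between the reactant and the product, each at its lowest located minimum; one set of geometries, optimised at B3LYP-D3(BJ)/def2-SVP, serves both levels. The reaction energy of this step is -26.0 kcal/mol at M06-2X/def2-TZVP, -28.3 kcal/mol at ωB97M-V/def2-TZVP: a shift of -2.3 kcal/mol. Within the class, over 127 counted steps, shifts run from -3.1 kcal/mol to -1.8 kcal/mol in eight cases of ten, with a median of -2.3 kcal/mol; this step, one of those counted, lies inside that span. For a further step of this class, its reaction energy at M06-2X/def2-TZVP less 2.3 kcal/mol stands for the one at ωB97M-V/def2-TZVP; 0.8 kcal/mol is the margin, as far as that span reaches from the median; it is the shift's spread that the margin measures: how near either level comes to the true value is another matter. On this step -26.0 kcal/mol less 2.3 kcal/mol gives -28.3 kcal/mol, which is the value computed at ωB97M-V/def2-TZVP to the tenth.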